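Structures first. The step as drawn: `N#CC[N:5]=[N+:4]=[N-:7].CC(=O)c1ccc([C:9]#[CH:6])cc1>>CC(=O)c1ccc(-[c:9]2[n:7][n:4][n:5](CC#N)[cH:6]2)cc1`. N5 carries a methylene group, and that methylene bears the cyano group. N4 stands between N5 and N7, and N7 is the open end of the azide. On the alkyne, C6 carries a hydrogen. C9 carries the benzene ring, and the acetyl group stands para to that bond.

The step drawn here, read from left to right, is a 1,3-dipolar cycloaddition of an azide to an alkyne.

Two bonds form, N5-C6 and N7-C9. The product holds a five-membered ring. Now my questions. How high is the barrier of this one saddle point? Which kind of energy do I quote? From where do I count?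

I fix the setting, unless another is named: electronic energy, ωB97M-V/def2-TZVP//B3LYP-D3(BJ)/def2-SVP, the gas phase, with a barrier measured from the separated molecules. The calculation gives a barrier of 19.6 kcal/mol in electronic energy above the separated molecules at ωB97M-V/def2-TZVP//B3LYP-D3(BJ)/def2-SVP in the gas phase. I take the kinds of energy one at a time, and zero-point energy comes next. That brings a barrier of 20.1 kcal/mol in electronic energy with zero-point energy above the separated molecules at ωB97M-V/def2-TZVP//B3LYP-D3(BJ)/def2-SVP in the gas phase.

The enthalpy of activation is the heat needed at constant pressure to bring the starting molecules to the transition state. I write down a barrier of 19.9 kcal/mol in enthalpy above the separated molecules at ωB97M-V/def2-TZVP//B3LYP-D3(BJ)/def2-SVP in the gas phase. Free energy is my next stop, and here I have a barrier of 31.8 kcal/mol in free energy (harmonic, 1 atm) above the separated molecules at ωB97M-V/def2-TZVP//B3LYP-D3(BJ)/def2-SVP in the gas phase. I change the treatment of the low modes and get a barrier of 33.5 kcal/mol in free energy (low modes after Grimme, 1 atm) above the separated molecules at ωB97M-V/def2-TZVP//B3LYP-D3(BJ)/def2-SVP in the gas phase. The standard state is the last change. The harmonic count comes to a barrier of 29.9 kcal/mol in free energy (harmonic, 1 M) above the separated molecules at ωB97M-V/def2-TZVP//B3LYP-D3(BJ)/def2-SVP in the gas phase. Beside it I put a barrier of 31.6 kcal/mol in free energy (low modes after Grimme, 1 M) above the separated molecules at ωB97M-V/def2-TZVP//B3LYP-D3(BJ)/def2-SVP in the gas phase.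

Now the starting point. So far I have counted from the separated molecules. The two partners also form a complex at the reactant end of the path, and that minimum is a second place to count from. From there I have a barrier of 24.0 kcal/mol in electronic energy above the complex of the two partners at ωB97M-V/def2-TZVP//B3LYP-D3(BJ)/def2-SVP in the gas phase. For free energy, the same start gives a barrier of 26.3 kcal/mol in free energy (harmonic, 1 atm) above the complex of the two partners at ωB97M-V/def2-TZVP//B3LYP-D3(BJ)/def2-SVP in the gas phase. How far apart do the two zeros lie?

Counted from the complex of the two partners the barrier in electronic energy at B3LYP-D3(BJ)/def2-SVP in the gas phase is 6.0 kcal/mol higher than counted from the separated molecules. The depth of the complex is no sharp number here: in a double-zeta basis close partners borrow each other's basis functions, and that lowers both the complex and the transition state by a few kcal/mol against the separated molecules.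

Where does the step lead? The path ends with a reaction energy that comes to -70.0 kcal/mol in electronic energy between the minima at the two ends of the path at ωB97M-V/def2-TZVP//B3LYP-D3(BJ)/def2-SVP in the gas phase. The step also has a reaction energy that comes to -69.0 kcal/mol in electronic energy between the minima at the two ends of the path at B3LYP-D3(BJ)/def2-SVP in the gas phase.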